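`C[Se@:2](=[O:1])[CH2:6][CH2:7]c1ccccc1F>>C[Se:2][OH:1].Fc1ccccc1[CH:7]=[CH2:6]` and `CC(=O)N[CH2:7][CH2:6][Se@@:2](C)=[O:1]>>CC(=O)N[CH:7]=[CH2:6].C[Se:2][OH:1]`.

The pair shown is made of two reactions of a single class: each time, from left to right as drawn, a selenoxide syn elimination.

The single change between the two structures is the group on C7: a 2-fluorophenyl ring in the 2-fluorophenyl member, an acetamido group in the acetamido member. Left-hand side, each member: one molecule, a selenoxide in which Se2 holds O1 and C6, C6 is joined to C7, and C7 holds H7 and the group. Right-hand side, each member: two molecules. One is the selenium product, with Se2 bound to O1 and O1 bound to the former H7; the two members share it. The other is an alkene that ends in C6 and has the group on C7.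

For both members the new bond is H7-O1, while H7-C7 and C6-Se2 are gone. C7-C6 rises to a double bond, and Se2-O1 drops to a single bond.

The group stands directly on C7, an atom whose bonds change, on the left-hand side and on the right-hand side alike. In the 2-fluorophenyl member a ring carbon is bound to C7, and the fluorine is further off, on the ring carbon next to that one. In the acetamido member the nitrogen is bound to C7, and the carbonyl carbon and its oxygen are further off.

Lower means further towards the negative; at 1.0 kcal/mol or less apart, two reaction energies are too close to call; neither the kind of energy nor the level changes: each number is an electronic reaction energy at B3LYP-D3(BJ)/def2-SVP; the four numbers rest on the structures optimised in the gas phase; both reaction energies are defined alike: the difference between the separate, relaxed molecules of the two sides, with the left-hand side subtracted.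

The reaction energies in the gas phase are 2.6 kcal/mol (the 2-fluorophenyl member) and 0.1 kcal/mol (the acetamido member), so that the acetamido member lies 2.5 kcal/mol lower.

Taken in a conductor-like polarizable continuum model of acetonitrile, the reaction energy is 3.8 kcal/mol in the 2-fluorophenyl member's case and 0.4 kcal/mol in the acetamido member's; the acetamido member's reaction energy is the lower of the two, by 3.4 kcal/mol.

Subtracting the 2-fluorophenyl member's reaction energy from the acetamido member's gives the energy of a formal exchange: the acetamido member's reaction forwards, the 2-fluorophenyl member's backwards.

The shifts from the gas phase to the conductor-like model of acetonitrile are +1.2 kcal/mol (the 2-fluorophenyl member) and +0.3 kcal/mol (the acetamido member); with its sign, the difference is -2.5 kcal/mol before and -3.4 kcal/mol after the change, 0.9 kcal/mol apart.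

For this class the count runs over 67 pairs, which draw on 71 reactions: signs aside, the median is 1.1 kcal/mol for a reaction energy's shift and 1.1 kcal/mol for a difference's change, and 1.7 kcal/mol bounds the change in eight pairs out of ten; a lower member can be named in the gas phase in 49 pairs: in the conductor-like model of acetonitrile the same member is lower in 40, the other in none, and the call is too close in 9; this pair was itself counted for the class.

If a pair is a new one of this class, the difference in the conductor-like model of acetonitrile can be put equal to the one in the gas phase, a rule that is off by 1.7 kcal/mol or less eight times out of ten; in 40 of the 49 ranked pairs the lower member stays the same; in this class one reaction energy alone shifts no more than a difference changes: 1.1 kcal/mol against 1.1 kcal/mol in the median; agreement between the two settings is counted; the accuracy of the continuum model is a separate matter.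

This pair's own difference changes by 0.9 kcal/mol between the two settings, within the rule's 1.7 kcal/mol; the ranking is the same both times: the acetamido member lies lower in the gas phase and in the conductor-like model of acetonitrile.

How often such an estimate holds was counted on some computed cases of the class; for further cases it may hold less often.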